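Does boron take hold of the aldehyde oxygen before it lets go of its methylene carbon?

The step as drawn: `C1CO[B:5]([CH2:9][C:3]#[CH:2])O1.COC[CH:1]=[O:6]>>COC[C@@H:1]([CH:2]=[C:3]=[CH2:9])[O:6][B:5]1OCCO1`. The step drawn here, read from left to right, is a propargylboration of an aldehyde, in which the far end of the triple bond takes the carbonyl carbon over a ring of six. Partner A is `[CH:2]#[C:3][CH2:9][B:5]1OCCO1`, which bears C2, C3, B5 and C9, and partner B is `COC[CH:1]=[O:6]`, which bears C1 and O6.

Reading partner A: B5 sits in a five-membered ring with two ring oxygens and two ring carbons, and its one carbon substituent is C9, a methylene joined to the triple bond C3-C2. C2 is the end of that triple bond and carries a hydrogen. In partner B, C1 is the carbonyl carbon, with a hydrogen and a methoxymethyl group on it, and O6 is the carbonyl oxygen.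

Comparing the two sides of the drawing: C2-C1 forms, B5-O6 forms, and C9-B5 breaks. Two bonds form and one breaks. Alongside them, O6-C1 drops to a single bond, C3-C9 rises to a double bond, and C2-C3 drops to a double bond.

By bond order is meant the Wiberg bond order in the IAO basis, by charge the IAO charge, at B3LYP-D3(BJ)/def2-SVP. How far has each of the three bonds come at the saddle point, and where on the path does that point lie? Which partner pays more to be bent into shape?

In the optimised structure the reacting atoms form a ring of six atoms, with 2.20 Å for C2-C1 and 1.55 Å for B5-O6 and 1.72 Å for C9-B5 at the transition state. The ends of the path have C2-C1 measuring 1.51 Å and B5-O6 measuring 1.35 Å at the product end of the path, and C9-B5 measuring 1.58 Å at the reactant end of the path. B5-O6 stands at 61% of its change in bond order at the transition state, and C2-C1 stands at 29% of its change in bond order. C9-B5 stands at 26% of its change in bond order.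

For the two bonds at boron, along the path B5-O6 changes before C9-B5, and along the path the bonds change in one stage. The three forming and breaking bonds have made 39% of their change in bond order on average at the transition state, and the saddle point is early.

What happens to the charge on O6 as it reaches boron? The calculation has -0.40 e on O6 at the reactant end of the path and -0.32 e on O6 at the transition state.

Now the energies: the level is ωB97M-V/def2-TZVP//B3LYP-D3(BJ)/def2-SVP in the gas phase, the energies are given in electronic energy and a barrier is counted from the complex of the two partners, unless something else is named. On the cost of bending, the electronic distortion energy of partner A at B3LYP-D3(BJ)/def2-SVP in the gas phase, 37.0 kcal/mol, is larger than that of partner B, 10.9 kcal/mol. Set against that cost is an electronic interaction energy of -49.2 kcal/mol between the two distorted partners at the transition state at B3LYP-D3(BJ)/def2-SVP in the gas phase.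

How high is the climb, and where does the step end? The calculation gives an 11.3 kcal/mol barrier above the complex of the two partners, in electronic energy at ωB97M-V/def2-TZVP//B3LYP-D3(BJ)/def2-SVP in the gas phase. The step closes with a -35.6 kcal/mol reaction energy between the minima at the two ends of the path, in electronic energy at ωB97M-V/def2-TZVP//B3LYP-D3(BJ)/def2-SVP in the gas phase.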